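Start with what is drawn. The ylide `C/[N+:5]([CH2-:6])=[CH:4]/C#N` is the same in both reactions: a cyano group sits on C4, a methyl group on N5, and C6 is a bare methylene end that carries the formal negative charge. The alkene partner is `C/[CH:7]=[CH:1]/[N+](=O)[O-]` in the nitro member and `C/[CH:7]=[CH:1]/C#N` in the cyano member. In both, C7 bears a methyl group. The one change is the group on C1, an atom that itself takes up a new bond. C4-C1 forms and C6-C7 forms, and the product is a five-membered ring, `C[C@@H]1CN(C)[C@H](C#N)[C@H]1[N+](=O)[O-]` or `C[C@@H]1CN(C)[C@H](C#N)[C@H]1C#N`.

The forecaster reasoned that the ylide would act as the nucleophile toward the alkene. It reasoned that the height of the alkene's empty orbital should then decide the matter. The nitro group was expected to pull that orbital down further than the cyano group would and to polarise the double bond further. The forecaster thought that the nitro oxygens could add an attraction toward the region of N5. The forecaster expected the nitro member to have the lower barrier by a clear gap.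

For the energies, the level is ωB97M-V/def2-TZVP//B3LYP-D3(BJ)/def2-SVP in the gas phase and the energies are given in electronic energy, unless something else is named; a barrier is counted from the separated molecules. On the order of the two barriers, the blind forecast that the nitro member would have the lower barrier holds: the barrier in electronic energy above the separated molecules at ωB97M-V/def2-TZVP//B3LYP-D3(BJ)/def2-SVP in the gas phase for the cyano member, -1.1 kcal/mol, is higher than that for the nitro member, -3.8 kcal/mol. Set side by side, the barrier in electronic energy above the separated molecules at ωB97M-V/def2-TZVP//B3LYP-D3(BJ)/def2-SVP in the gas phase of the cyano member lies 2.7 kcal/mol above that of the nitro member. The blind forecast of 4.0 kcal/mol for the gap by which the nitro member would lie below the other, both barriers taken in electronic energy above the separated molecules at ωB97M-V/def2-TZVP//B3LYP-D3(BJ)/def2-SVP in the gas phase, came out 1.3 kcal/mol too large, which counts as a hit.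

Now the two transition states, both endo. A word on the measure: bond orders are Wiberg bond orders in the IAO basis, at B3LYP-D3(BJ)/def2-SVP. The changed group stands on C1, and C4-C1 is the bond to ask about; at the transition state of the nitro member, C4-C1 is less advanced than C6-C7. Across the pair, the two members are about the same in the mean share of their change in bond order that the two forming bonds have made, the share of its change in bond order that C4-C1 has made and the share of its change in bond order that C6-C7 has made, all at the transition state. As for position on the path, the transition state is early in both members. On how evenly the bonds change, the synchronicity at the transition state of the cyano member, 0.71, is larger than that at the transition state of the nitro member, 0.64. At the end of the step, the reaction energy in electronic energy between the separate, relaxed molecules of the two sides at ωB97M-V/def2-TZVP//B3LYP-D3(BJ)/def2-SVP in the gas phase for the cyano member, -59.0 kcal/mol, is higher than that for the nitro member, -62.6 kcal/mol. With the geometry's own method, the barrier in electronic energy above the separated molecules at B3LYP-D3(BJ)/def2-SVP in the gas phase for the cyano member, -4.9 kcal/mol, is higher than that for the nitro member, -8.4 kcal/mol.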